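The reactant `c1ccc(C/[CH:5]=[CH:3]/[O:1][CH2:2][CH:9]=[CH2:7])cc1` is an ether in which O1 joins two unsaturated arms. On one side O1 is bonded to C3, which is doubly bonded to C5, and C5 carries a benzyl group. On the other side O1 is bonded to the methylene C2, followed by C9 and the terminal methylene C7.

Which bonds must change to reach `c1ccc(C[C@@H:5]([CH2:7][CH:9]=[CH2:2])[CH:3]=[O:1])cc1`? C5-C7 forms and O1-C2 breaks. C3-O1 rises to a double bond and C2-C9 rises to a double bond. C5-C3 drops to a single bond and C9-C7 drops to a single bond. The six reacting atoms form a ring at the transition state, in the chair shape. The product is an aldehyde whose alpha carbon C5 bears the benzyl group and the new allyl group.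

How high should the climb be? The forecaster reasoned that the benzyl group would add no real cost in the chair. It thought that the barrier should lie close to that of an unsubstituted parent ether. The forecaster argued that the carbon-oxygen bond to be broken would be fairly strong (a mistake, as this allylic bond is weaker than an ordinary ether's), and it expected the alkyl substituent on C5 to bring some relief.

Where should the product lie? The forecaster reasoned that the carbonyl group gained would be stronger than the double bond of the enol ether given up. It expected a small cost from the lost conjugation of the oxygen lone pair, and it concluded that the product would sit below the reactant.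

A convention comes before any value: energies are given in electronic energy at ωB97M-V/def2-TZVP//B3LYP-D3(BJ)/def2-SVP in the gas phase, unless something else is named, and a barrier is counted from the reactant at its lowest located minimum. For this saddle point the calculation finds a barrier of 31.7 kcal/mol in electronic energy above the reactant at its lowest located minimum at ωB97M-V/def2-TZVP//B3LYP-D3(BJ)/def2-SVP in the gas phase. On the height of the climb, the blind forecast of 27.5 kcal/mol for the barrier in electronic energy above the reactant at its lowest located minimum at ωB97M-V/def2-TZVP//B3LYP-D3(BJ)/def2-SVP in the gas phase was 4.2 kcal/mol too low.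

What if the count starts elsewhere? The path traced back from the saddle point ends in a minimum of its own, and from there one obtains a barrier of 30.4 kcal/mol in electronic energy above the minimum at the reactant end of the path at ωB97M-V/def2-TZVP//B3LYP-D3(BJ)/def2-SVP in the gas phase.

What do other levels say for the same structures? Set side by side, on the geometries optimised at B3LYP-D3(BJ)/def2-SVP, the saddle point's and those of the minima on both sides, the barrier in electronic energy above the reactant at its lowest located minimum in the gas phase comes to 26.1 kcal/mol at B3LYP-D3(BJ)/def2-SVP, 24.9 kcal/mol at B3LYP-D3(BJ)/def2-TZVP, 31.4 kcal/mol at M06-2X/6-311+G(d,p), 32.2 kcal/mol at M06-2X/6-31G(d) and 31.7 kcal/mol at ωB97M-V/def2-TZVP. Against the level of the geometry, going from B3LYP-D3(BJ)/def2-SVP to B3LYP-D3(BJ)/def2-TZVP//B3LYP-D3(BJ)/def2-SVP, in electronic energy in the gas phase, lowers the barrier, counted from the reactant at its lowest located minimum, by 1.2 kcal/mol. With another functional, going from B3LYP-D3(BJ)/def2-SVP to M06-2X/6-311+G(d,p)//B3LYP-D3(BJ)/def2-SVP, in electronic energy in the gas phase, raises the barrier, counted from the reactant at its lowest located minimum, by 5.3 kcal/mol. With that functional's other basis, going from B3LYP-D3(BJ)/def2-SVP to M06-2X/6-31G(d)//B3LYP-D3(BJ)/def2-SVP, in electronic energy in the gas phase, raises the barrier, counted from the reactant at its lowest located minimum, by 6.0 kcal/mol.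

There remains the energy of the whole step. The blind forecast of -18.0 kcal/mol for the reaction energy in electronic energy between the separate, relaxed molecules of the two sides at ωB97M-V/def2-TZVP//B3LYP-D3(BJ)/def2-SVP in the gas phase was 0.7 kcal/mol too high, which counts as a hit.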